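`C/[CH:7]=[CH:4]/N.C[C:3](N)=[O:6]`

Two bonds have to be made: C3-C4 forms between the carbonyl carbon of `C[C:3](N)=[O:6]` and the nitrogen-bearing alkene carbon of `C/[CH:7]=[CH:4]/N`, and O6-C7 forms between the carbonyl oxygen and the methyl-bearing alkene carbon. None has to be broken outright. C4-C7 drops to a single bond, and C3-O6 drops to a single bond as well. What results is `C[CH:7]1[O:6][C:3](C)(N)[CH:4]1N`, a saturated ring of one oxygen and three carbons, with C3 carrying both a methyl and an amino group. At the saddle point the reacting atoms C3, C4, C7 and O6 form a ring of four atoms. That saddle point and the minima on both sides of it were optimised at B3LYP-D3(BJ)/def2-SVP in the gas phase; each other level is a single point on those structures.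

What has to be known before a barrier is quoted for this step? A convention, to begin with: energies are given in electronic energy at B3LYP-D3(BJ)/def2-SVP in the gas phase, unless something else is named, and a barrier is counted from the separated molecules. Then the sceptic's questions. How much of the number belongs to the level that produced it? Which way does each change of level go, and by how much?

Take the nearest relative by name. According to the calculation, in electronic energy in the gas phase, the change from B3LYP-D3(BJ)/def2-SVP to B3LYP/def2-SVP//B3LYP-D3(BJ)/def2-SVP raises the barrier, counted from the separated molecules, by 7.2 kcal/mol.

Now the level that differs in name throughout. Here, in electronic energy in the gas phase, the change from B3LYP-D3(BJ)/def2-SVP to ωB97M-V/def2-TZVP//B3LYP-D3(BJ)/def2-SVP raises the barrier, counted from the separated molecules, by 1.3 kcal/mol.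

With the shifts in hand, how high does the climb stand at each level? Starting with the geometry's own level, the computed answer is that the barrier in electronic energy above the separated molecules in the gas phase, always with the saddle point and the minima on both sides as optimised at B3LYP-D3(BJ)/def2-SVP, comes to 62.4 kcal/mol at B3LYP-D3(BJ)/def2-SVP, 69.6 kcal/mol at B3LYP/def2-SVP and 63.7 kcal/mol at ωB97M-V/def2-TZVP.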